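`C[Si](C)(C)C[C:9]1=[C:7](Cl)[C:8](=[O:10])[C:3](=[O:6])[N:2]1C>>C[Si](C)(C)C/[C:9](=[N:2]\C)[C:7](Cl)=[C:8]=[O:10].[C-:3]#[O+:6]`

`COC(=O)c1ccc([C:9]2=[C:7](Cl)[C:8](=O)[C:3](=[O:6])[N:2]2C)cc1>>COC(=O)c1ccc(/[C:9]([C:7](Cl)=[C:8]=O)=[N:2]\C)cc1.[C-:3]#[O+:6]`

As drawn, from left to right, either reaction is a loss of carbon monoxide from a pyrrole-2,3-dione to an imidoylketene.

The (trimethylsilyl)methyl member and the 4-(methoxycarbonyl)phenyl member start from the same five-membered ring. Going round it, the atoms are N2, C3, C8, C7 and C9. N2 bears a methyl group, C3 bears the carbonyl oxygen O6, C8 bears a second carbonyl oxygen, C7 bears chlorine, and a double bond joins C7 to C9. As drawn, the same bonds change in both members. N2-C3 breaks and C3-C8 breaks, which frees C3 with O6 attached, and C3-O6 rises to the triple bond of carbon monoxide. No new bond joins atoms that were apart in the reactant. In the open chain that remains, N2-C9 rises to a double bond, C7-C9 drops to a single bond and C8-C7 rises to a double bond.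

The one group that is changed stands on C9. In the (trimethylsilyl)methyl member, C9 is attached to a methylene carbon that bears a silicon atom with three methyl groups. In the 4-(methoxycarbonyl)phenyl member, C9 is attached directly to a benzene ring with a methyl ester at the opposite ring position. C9 is itself an atom whose bonds to N2 and C7 change in order, and it stands next to N2, the atom that parts from C3. The bond from C9 to the group stays intact. Each reaction gives two products: carbon monoxide and an open-chain imidoylketene with the group still on C9.

The geometries come from the gas phase for both media; electronic energy and the level B3LYP-D3(BJ)/def2-SVP apply to every barrier here; for either member a barrier is the height above the reactant at its lowest located minimum; at 1.0 kcal/mol or less a gap counts as too close to call. In the gas phase the calculation gives 51.7 kcal/mol for the (trimethylsilyl)methyl member and 50.4 kcal/mol for the 4-(methoxycarbonyl)phenyl member; the 4-(methoxycarbonyl)phenyl member's is the lower by 1.3 kcal/mol. For the (trimethylsilyl)methyl member the barrier in a conductor-like polarizable continuum model of acetonitrile is 58.6 kcal/mol, for the 4-(methoxycarbonyl)phenyl member it is 55.6 kcal/mol; the gap is 3.0 kcal/mol, and the lower barrier is the 4-(methoxycarbonyl)phenyl member's. The barriers move by +6.9 kcal/mol for the (trimethylsilyl)methyl member and by +5.2 kcal/mol for the 4-(methoxycarbonyl)phenyl member between the gas phase and the conductor-like model of acetonitrile; the gap between the two, counted as the 4-(methoxycarbonyl)phenyl member's barrier less the (trimethylsilyl)methyl member's, changes from -1.3 kcal/mol to -3.0 kcal/mol, by 1.7 kcal/mol. Among 218 counted pairs that 155 reactions of the class form, a gap moves by 0.6 kcal/mol in the median where a barrier moves by 5.0 kcal/mol (sizes alone), and by 1.5 kcal/mol or less in eight pairs of ten; where the gap is called in the gas phase, in 152 pairs, the order holds in the conductor-like model of acetonitrile in 138, turns in none and is too close to call in 14; the count takes in this pair too. For a further pair of this class, the estimate of the gap in the conductor-like model of acetonitrile is the gap in the gas phase, to within 1.5 kcal/mol in eight cases of ten; the barriers themselves move at least twice as far: 5.0 kcal/mol in the median against 0.6 kcal/mol; how true the continuum model is lies outside these numbers. This pair's gap moves by 1.7 kcal/mol, beyond the allowance of 1.5 kcal/mol; the 4-(methoxycarbonyl)phenyl member has the lower barrier in the gas phase and in the conductor-like model of acetonitrile alike: the order holds.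

How often such an estimate holds was counted on some computed cases of the class; for further cases it may hold less often.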